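`c1cc([C:2]#[N+:9][CH-:6]/[CH:3]=[CH:10]\[CH3:7])ccn1`

The bonds that have to be made and broken are H7-C2, which forms, and H7-C7, which breaks, in the step `c1cc([C:2]#[N+:9][CH-:6]/[CH:3]=[CH:10]\[CH3:7])ccn1>>c1cc(/[CH:2]=[N:9]/[CH:6]=[CH:3]\[CH:10]=[CH2:7])ccn1`. The step drawn here, read from left to right, is a [1,6] shift of hydrogen from a methyl group, cis to the dipole on the far carbon of the vinyl group, to the nitrile carbon of a C-vinyl nitrile ylide, giving a 2-azatriene.

H7 is bonded to the methyl carbon C7 in the reactant and to C2 in the product. C2 is the carbon that carries the pyridine ring, and it is bonded to N9 on both sides of the arrow. From N9 a chain runs through C6, C3 and C10 to C7, so the hydrogen moves between the two ends of a chain of six atoms. The reactant is drawn with a positive charge on N9 and a negative charge on C6; the product is drawn with neither. Along the chain the double bonds are redrawn: C7-C10 rises to a double bond, C3-C6 rises to a double bond, C2-N9 drops from a triple to a double bond, and C10-C3 drops to a single bond. C6, C3 and C10 each carry one hydrogen in both structures, while C7 goes from a methyl carbon to a methylene end. C2 carries no hydrogen in the reactant. The pyridine ring is drawn alike on both sides, and none of the bonds named here lies inside it. What the structures leave open is the height of the barrier and the place of the transition state on the path.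

The setting, unless another is named: electronic energy, B3LYP-D3(BJ)/def2-SVP, the gas phase, with a barrier measured from the minimum at the reactant end of the path. By bond order is meant the Wiberg bond order in the IAO basis, by charge the IAO charge. Along the path the bonds change in one stage.

The atoms to watch are H7, C2 and C7. In the calculation, the point at 2% of the stretch of the path in which the bonds change has an electronic energy at B3LYP-D3(BJ)/def2-SVP in the gas phase of 4.3 kcal/mol above the minimum at the reactant end of the path, with 2.10 Å for H7-C2 (bond order 0.05), 1.11 Å for H7-C7 (0.90).

How high is the barrier? The calculation puts the step at a 10.6 kcal/mol barrier at B3LYP-D3(BJ)/def2-SVP in the gas phase, in electronic energy, above the minimum at the reactant end of the path. Beside it stands a 12.5 kcal/mol barrier at ωB97M-V/def2-TZVP//B3LYP-D3(BJ)/def2-SVP in the gas phase, in electronic energy, above the minimum at the reactant end of the path.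

Where does the transition state lie? 59% of the stretch of the path in which the bonds change lies before the transition state. How far have the two forming and breaking bonds come there? Early or late is judged here by the bond orders: on average the two forming and breaking bonds have come 41% of their way at the transition state (early under 40%, late over 60%), which makes it central; the place on the way, in per cent of the stretch, is a second measure.

The bonds to read next are H7-C2 and H7-C7. Here, the point at 59% of the stretch of the path in which the bonds change has an electronic energy at B3LYP-D3(BJ)/def2-SVP in the gas phase of 10.6 kcal/mol above the minimum at the reactant end of the path, with 1.45 Å for H7-C2 (bond order 0.37), 1.29 Å for H7-C7 (0.56).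

Here, the point at 59% of that stretch is not the path's end: its energy stands 28.9 kcal/mol above the minimum at the product end of the path. The reaction as a whole has a reaction energy of -18.3 kcal/mol at B3LYP-D3(BJ)/def2-SVP in the gas phase, in electronic energy, between the minima at the two ends of the path.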